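`CC(C)(C)/[CH:8]=[CH:1]/[CH+]/[CH:5]=[CH:4]/Cl`

A: A tert-butyl group sits on C8 and a chlorine atom sits on C4 in `CC(C)(C)/[CH:8]=[CH:1]/[CH+]/[CH:5]=[CH:4]/Cl>>CC(C)(C)[C@@H:8]1[CH+:1]C=[CH:5][C@H:4]1Cl`.

B: And what lies next to those two carbons?

A: C8 is doubly bonded to C1, and C4 is doubly bonded to C5. C1 and C5 each carry one hydrogen, and a carbon drawn with the positive charge links them. On the right, the positive charge is drawn on C1, and the carbon that held it carries a double bond to C5.

B: Which bonds have to change?

A: C8-C4 forms. C8-C1 drops to a single bond, and C5-C4 drops to a single bond. The product holds a five-membered ring, with C8 and C4 drawn as stereocentres. Nothing is drawn as leaving: the chlorine atom stays on C4, and the tert-butyl group stays on C8.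

B: How would you name the step?

A: The step drawn here, read from left to right, is a 4 pi electrocyclic ring closure of a pentadienyl cation.

B: That leaves several open questions. How long is the new bond at the transition state? How far has it come there, and what has become of C8-C1 and C5-C4? Does either joining carbon take up electrons?

A: Start with the distance. The optimised structure has C8-C4 measuring 2.04 Å at the transition state, against C8-C4 measuring 1.55 Å at the product end of the path.

B: Is that structure a true saddle point?

A: Yes, it has a single imaginary frequency of 326i cm-1.

B: Then give me the bond orders.

A: By bond order is meant the Wiberg bond order in the IAO basis, by charge the IAO charge, at B3LYP-D3(BJ)/def2-SVP. That structure carries C8-C4 with a bond order of 0.46 at the transition state, C8-C1 with a bond order of 1.30 and C5-C4 with a bond order of 1.30. C8-C4 stands at 44% of its change in bond order.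

B: Where does that place the structure between the two sides, and does the path run through any intermediate stage?

A: The saddle point is central, and along the path the bonds change in one stage.

B: Now the electrons. Does the carbon with the tert-butyl group or the carbon with the chlorine atom take them up?

A: The calculation has C8 with a charge of 0.05 e at the reactant end of the path, beside C8 with a charge of -0.03 e at the transition state. The chlorine-bearing carbon has C4 with a charge of -0.05 e at the reactant end of the path, beside C4 with a charge of -0.10 e at the transition state.

B: How high is the climb to the saddle point?

A: Unless something else is named, an energy here is an electronic energy at ωB97X-D/def2-TZVP on geometries from B3LYP-D3(BJ)/def2-SVP in the gas phase, and a barrier is counted from the reactant at its lowest located minimum. The calculation gives a barrier in electronic energy above the reactant at its lowest located minimum at ωB97X-D/def2-TZVP//B3LYP-D3(BJ)/def2-SVP in the gas phase that comes to 16.1 kcal/mol.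

B: And where does the step end?

A: It ends with a 0.9 kcal/mol reaction energy in electronic energy between the separate, relaxed molecules of the two sides at ωB97X-D/def2-TZVP//B3LYP-D3(BJ)/def2-SVP in the gas phase.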